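Notes on one step, read off the drawing: `O=[C:2]([OH:1])[C:6](O)(O)O>>O[CH:6](O)O.O=[C:2]=[O:1]`. C2 is the carbon of a carboxylic acid group: it carries a doubly bonded oxygen and the hydroxyl oxygen O1, and O1 carries H1. C6 is joined to C2, carries three hydroxyl groups and bears no hydrogen. Steps of two public data sets, computed anew, with the same pattern of forming, breaking and order-changing bonds between the same elements make up its class.

The reactant is one molecule with two carbons, five oxygens and four hydrogens. No atom has a formal charge, and no ring is drawn. The two products carry the same atoms between them. Of the four hydrogens, three sit on the hydroxyl groups of C6 and stay there, and H1 is the one that changes partner. It leaves O1 and ends on C6: O1-H1 breaks and C6-H1 forms. C6-C2, the one carbon-carbon bond of the reactant, breaks in the same step and parts the molecule in two. C2-O1 rises to a double bond. At the saddle point the reacting atoms C6, C2, O1 and H1 form a ring of four atoms. The three hydroxyl groups on C6 and the doubly bonded oxygen on C2 appear unchanged on the product side. C6 has four single bonds on both sides of the arrow, but one partner is new: it now bears the former H1 in place of C2, and that makes methanetriol, `OC(O)O`. C2 now bears two doubly bonded oxygens and no other carbon, and that makes carbon dioxide, `O=C=O`.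

Electronic energies in the gas phase, barriers from the minimum at the reactant end of the path; both levels on geometries from B3LYP-D3(BJ)/def2-SVP. This step's barrier is 79.8 kcal/mol at M06-2X/def2-TZVP and 79.1 kcal/mol at ωB97M-V/def2-TZVP: it moves by -0.7 kcal/mol. The 194 steps of its class computed alike show -0.3 kcal/mol in the median for that change, eight of ten between -1.2 kcal/mol and 0.0 kcal/mol: this step lies inside that span. Between M06-2X/def2-TZVP and ωB97M-V/def2-TZVP the class's median move is small, -0.3 kcal/mol: on a next step of this class computed alike it is the allowance that counts: 0.9 kcal/mol around the barrier at M06-2X/def2-TZVP with the median added, as in eight of ten or more of these steps. For this step too the sum came within the allowance: 79.5 kcal/mol, 0.4 kcal/mol from its barrier at ωB97M-V/def2-TZVP; without the median added the miss is 0.7 kcal/mol; this step is itself among the 194 steps counted.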